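`COC(OC)[C@@H:8]1[C:4](=O)[CH:1]=[C:2]1C(F)(F)F`

The reactant is drawn as a four-membered ring with a carbonyl group inside it and one double bond. C4 is the carbonyl carbon. Next to it on one side stands C8, which carries a hydrogen and a dimethoxymethyl group; on the other side stands C1, which carries a hydrogen. C2 lies between C1 and C8 and bears the trifluoromethyl group. The step as drawn is `COC(OC)[C@@H:8]1[C:4](=O)[CH:1]=[C:2]1C(F)(F)F>>COC(OC)/[CH:8]=[C:2](\C(F)(F)F)[CH:1]=[C:4]=O`. Comparing the two sides, C4-C8 breaks, and the ring is gone. C4-C1 rises to a double bond, and so does C2-C8, while C1-C2 drops to a single bond. The oxygen stays on C4, and the dimethoxymethyl and trifluoromethyl groups stay on C8 and C2.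

The step drawn here, read from left to right, is an electrocyclic ring opening of a cyclobutenone to a vinylketene.

How high is the saddle point of this step, and what exactly does the word barrier refer to when one saddle point can be quoted as several numbers? Those questions need a convention before any energy can be named. The level is ωB97M-V/def2-TZVP//B3LYP-D3(BJ)/def2-SVP in the gas phase and the energies are given in electronic energy, unless something else is named; a barrier is counted from the reactant at its lowest located minimum. Under that convention the calculation finds a 27.4 kcal/mol barrier in electronic energy above the reactant at its lowest located minimum at ωB97M-V/def2-TZVP//B3LYP-D3(BJ)/def2-SVP in the gas phase.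

What becomes of this number when the geometries stay in place and the energy alone is evaluated at other levels? On the geometries optimised at B3LYP-D3(BJ)/def2-SVP, the saddle point's and those of the minima on both sides, the barrier in electronic energy above the reactant at its lowest located minimum in the gas phase comes to 25.0 kcal/mol at B3LYP-D3(BJ)/def2-SVP, 26.5 kcal/mol at M06-2X/6-311+G(d,p), 27.7 kcal/mol at M06-2X/6-31G(d), 26.5 kcal/mol at M06-2X/def2-TZVP and 27.4 kcal/mol at ωB97M-V/def2-TZVP. Against the level of the geometries themselves, each of the three entries that share a functional has a shift of its own. Taking them in the order named, set against B3LYP-D3(BJ)/def2-SVP, M06-2X/6-311+G(d,p)//B3LYP-D3(BJ)/def2-SVP raises the barrier, counted from the reactant at its lowest located minimum, by 1.6 kcal/mol, both in electronic energy in the gas phase. Next, set against B3LYP-D3(BJ)/def2-SVP, M06-2X/6-31G(d)//B3LYP-D3(BJ)/def2-SVP raises the barrier, counted from the reactant at its lowest located minimum, by 2.8 kcal/mol, both in electronic energy in the gas phase. Last, set against B3LYP-D3(BJ)/def2-SVP, M06-2X/def2-TZVP//B3LYP-D3(BJ)/def2-SVP raises the barrier, counted from the reactant at its lowest located minimum, by 1.6 kcal/mol, both in electronic energy in the gas phase.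

Where does the step lead? The open chain `COC(/[CH:8]=[C:2](/[CH:1]=[C:4]=O)C(F)(F)F)OC` carries the new double bond between C2 and C8 and the ketene unit on C1 and C4. The path has a reaction energy in electronic energy between the minima at the two ends of the path at B3LYP-D3(BJ)/def2-SVP in the gas phase that comes to 0.3 kcal/mol. The step shows a reaction energy in electronic energy between the minima at the two ends of the path at ωB97M-V/def2-TZVP//B3LYP-D3(BJ)/def2-SVP in the gas phase that comes to 1.4 kcal/mol.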